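What could the forecaster see? It saw the structures, the bonds that change, the level, the medium and what was asked. It saw no energy, no length and no bond order. I start from the same drawing: `C/[N:2]=[CH:3]/[O:5][c:4]1ccc(-c2cccc(F)c2)cn1>>C[N:2]([CH:3]=[O:5])[c:4]1ccc(-c2cccc(F)c2)cn1`.

As drawn, from left to right, this step is a Chapman rearrangement.

I read the left side. N2 carries the methyl group and is double-bonded to C3. C3 carries one hydrogen and is single-bonded to O5. O5 is bonded to C4. The ring is six-membered and holds one nitrogen. C4 is the ring carbon bonded to that ring nitrogen. A fluorophenyl group sits on the same ring.

Now the right side. N2 still carries the methyl group, and it is now bonded to C4 as well. C3 stays on N2 and is double-bonded to O5. So C4-N2 forms and C4-O5 breaks. O5-C3 rises to a double bond. C3-N2 drops to a single bond.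

Now the forecaster's line of thought. The forecaster pictured N2 attacking C4 with C4-O5 breaking at that moment. It reasoned that N2, C3, O5 and C4 would pass through a four-membered cyclic arrangement. It thought the ring nitrogen next to C4 could take up the negative charge at the transition state. It argued that this should make the step easier than for a plain benzene ring. The fluorophenyl group was thought to help a little more. The methyl group on N2 should add a slight push. The forecaster reasoned that the four-membered geometry would carry a real cost, and it thought the pull toward the product would leave that cost in place. It expected a further cost from disturbing the ring at C4. The forecaster concluded that the barrier would sit clearly under what an unactivated aryl group would need.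

For the geometry, the forecaster expected both bonds at C4 to be long and of comparable length. It reasoned that nitrogen and oxygen would take part about equally. It thought nitrogen the weaker partner at this point. It expected C4-N2 a little longer than C4-O5. The forecaster reasoned that the exothermic drive would pull the transition state toward the reactant, but it argued that the four-membered constraint would keep it near the middle. It concluded that the transition state would be central.

I turn to the calculation, and to the height of the step. Energies are given in electronic energy at B3LYP-D3(BJ)/def2-TZVP//B3LYP-D3(BJ)/def2-SVP in the gas phase and a barrier is counted from the reactant at its lowest located minimum, unless something else is named.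

The calculation arrives at a 38.9 kcal/mol barrier at B3LYP-D3(BJ)/def2-TZVP//B3LYP-D3(BJ)/def2-SVP in the gas phase, in electronic energy, above the reactant at its lowest located minimum. The blind forecast of 32.0 kcal/mol for the barrier in electronic energy above the reactant at its lowest located minimum at B3LYP-D3(BJ)/def2-TZVP//B3LYP-D3(BJ)/def2-SVP in the gas phase lies 6.9 kcal/mol under the calculated value.

For the whole step I write down a -22.5 kcal/mol reaction energy at B3LYP-D3(BJ)/def2-TZVP//B3LYP-D3(BJ)/def2-SVP in the gas phase, in electronic energy, between the reactant and the product, each at its lowest located minimum.

Now C4-O5. The reactant has C4-O5 measuring 1.38 Å at the reactant end of the path. Then comes C4-O5 measuring 1.70 Å at the transition state. The forecast of 1.85 Å for C4-O5 is 0.15 Å longer than the calculated value and counts as a hit.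

Now the nitrogen side. The product carries C4-N2 measuring 1.41 Å at the product end of the path. The saddle point has C4-N2 measuring 1.83 Å at the transition state. The forecast of 1.95 Å for C4-N2 is 0.12 Å longer than the calculated value and counts as a hit.

How far have the bonds come? The charges are IAO charges and the bond orders are of Wiberg's kind, in the IAO basis, at B3LYP-D3(BJ)/def2-SVP.

The saddle point shows C4-N2 with a bond order of 0.49 at the transition state and C4-O5 with a bond order of 0.55. Beside them stand O5-C3 with a bond order of 1.30 and C3-N2 with a bond order of 1.60.

Charges next. I note -0.31 e on N2 at the reactant end of the path, then -0.22 e on N2 at the transition state. I note -0.32 e on O5 at the reactant end of the path, then -0.38 e on O5 at the transition state.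

Now the progress of each bond. C4-N2 has made 46% of its change in bond order. C4-O5 has made 43% of its change in bond order. The two forming and breaking bonds have made 44% of their change in bond order on average.

The optimised structure has a synchronicity of 0.97 at the transition state. The path runs in one stage. Along the path C4-N2 and C4-O5 change together.

The blind forecast that the transition state would be central holds: this is a central transition state.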